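The ring of atoms in which the bonds change is the place to start, and the step as drawn is `C[O:5][C:1](=O)[CH:3](N)[C:9]#N>>N[CH:3]=[C:1]=O.C[O:5][C:9]#N`. In this step a carbon-oxygen bond forms, a carbon-carbon bond breaks, a carbon-oxygen bond breaks and a carbon-carbon single bond becomes a double bond; the steps of its class, steps that start from one molecule, taken from two public data sets and computed anew, all share this pattern of bonds between the same elements. For the class it counts which bonds change and which of them share an atom, nothing else in the molecule; no member has more than 10 non-hydrogen atoms.

What enters the step? One molecule, `C[O:5][C:1](=O)[CH:3](N)[C:9]#N`, a methyl ester with a chain of three carbons: C1, C3 and C9. C1 is the ester carbon, with its carbonyl oxygen and with O5, the oxygen that carries the methyl group. C3 is joined to C1 and C9 and bears an amino group and a hydrogen. C9 is the carbon of the cyano group, triply bonded to its nitrogen.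

Which atoms make up the ring? At the saddle point the reacting atoms form a ring of four atoms, in the sequence O5, C1, C3, C9.

Which bonds change in it? O5-C9 forms, between the methyl-bearing oxygen and the cyano carbon. C3-C9 breaks, and the cyano group is lost from C3. C1-O5 breaks, and the ester carbon is parted from its methoxy oxygen. C3-C1 rises to a double bond.

What is new at the end? Two molecules stand there. In the ketene `N[CH:3]=[C:1]=O`, C1 bears the carbonyl oxygen and a double bond to C3, and C3 bears the amino group and the hydrogen. In methyl cyanate `C[O:5][C:9]#N`, C9 bears O5 and the nitrogen.

One level throughout, B3LYP-D3(BJ)/def2-SVP, geometries and harmonic frequencies included; 298.15 K, an ideal gas at 1 atm; in this class one molecule passes through the saddle point; each barrier is taken from the minimum at the reactant end of the path. A Gibbs free energy of activation adds to the electronic barrier the changes in zero-point energy, thermal enthalpy and, times minus the temperature, entropy. A correction of -2.4 kcal/mol leads from this step's barrier of 79.9 kcal/mol in electronic energy to 77.5 kcal/mol in free energy. 325 steps of the class are counted: their median correction is -2.8 kcal/mol, and four of five run from -4.6 kcal/mol to -1.5 kcal/mol; this step's correction lies inside that range. With only the electronic barrier of a further step in hand: take off 2.8 kcal/mol, keep 1.8 kcal/mol as margin; at least four of five counted steps lay inside. Tried on this step: 79.9 kcal/mol with 2.8 kcal/mol taken off comes to 77.1 kcal/mol; the calculation gives 77.5 kcal/mol: 0.4 kcal/mol off, inside the margin.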